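Let us start from the drawing, as you have it in front of you. What sits on the reacting atoms of this step? Read the reaction, `C1CC1[NH2+:8][BH3-:6].C1CC1[N:3]=[CH2:1]>>C1CC1[NH:8][BH2:6].C1CC1[NH:3][CH3:1]`, and you find a cyclopropyl group on each nitrogen, N8 and N3. As drawn, from left to right, this step is a transfer of two hydrogens from an amine borane to an imine.

Take the left side. What is the amine borane? It is `[BH3-:6][NH2+:8]C1CC1`: N8 carries a formal plus charge, its cyclopropyl group, H8 and one further hydrogen, and it is bonded to B6, which carries a formal minus charge and three hydrogens, H6 among them. Its partner, `[CH2:1]=[N:3]C1CC1`, is the imine: N3 is double-bonded to C1, and C1 is a methylene end with two hydrogens. What do you find on the right? In `[BH2:6][NH:8]C1CC1`, N8 bears its cyclopropyl group, one hydrogen and B6, and B6 bears two hydrogens. The other product, `[CH3:1][NH:3]C1CC1`, is an amine: N3 bears its cyclopropyl group, the former H8 and C1, and C1 is now a methyl carbon. Neither product carries a formal charge. Which bonds are new? H8-N3 and H6-C1 form. Which are gone? H8-N8 and B6-H6 break. And the imine link? C1-N3 drops to a single bond.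

Both levels are run on one set of geometries, from B3LYP-D3(BJ)/def2-SVP; each reaction energy is taken between the separate, relaxed molecules of the two sides; the comparison is of electronic energies in the gas phase. At M06-2X/def2-TZVP this step's reaction energy is -30.5 kcal/mol; at ωB97M-V/def2-TZVP it is -29.7 kcal/mol; the shift is +0.8 kcal/mol. In this class, with 127 steps counted, the shift has its median at +1.2 kcal/mol; +0.8 kcal/mol to +1.6 kcal/mol holds eight of ten; this step, one of those counted, lies at the lower end of that span. With a further step of this class in hand, the class's rule gives its reaction energy at ωB97M-V/def2-TZVP as the one at M06-2X/def2-TZVP plus 1.2 kcal/mol, with a margin of 0.4 kcal/mol, as far as that span reaches from the median; the margin is on the shift between the two levels alone, not on how accurate either level is. Applied to this step, the rule turns -30.5 kcal/mol into -29.3 kcal/mol (plus 1.2 kcal/mol), where ωB97M-V/def2-TZVP gives -29.7 kcal/mol, 0.4 kcal/mol away, inside the margin.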